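The nitrile oxide `[O-:5][N+:3]#[C:6]Br` carries a bromine on its carbon C6. Next to C6 stands N3 with the formal positive charge, and N3 bears the terminal oxygen O5 with the formal negative charge. The alkene `[CH2:1]=[C:7](CO)C(=O)OC` has two unlike ends: C7 bears an ester group and a hydroxymethyl group, whereas C1 is a methylene end with two hydrogens. The two ends of the nitrile oxide can meet these two alkene carbons in two ways, and each way closes a five-membered ring. The substituted carbon at oxygen path, `Br[C:6]#[N+:3][O-:5].COC(=O)[C:7](CO)=[CH2:1]>>COC(=O)[C@:7]1(CO)[O:5][N:3]=[C:6](Br)[CH2:1]1`, makes C6-C1 and O5-C7. The substituted carbon at carbon path, `Br[C:6]#[N+:3][O-:5].COC(=O)[C:7](CO)=[CH2:1]>>COC(=O)[C@@:7]1(CO)[C:6](Br)=[N:3][O:5][CH2:1]1`, makes C6-C7 and O5-C1. In both, C1-C7 drops to a single bond, N3-C6 drops from a triple to a double bond, and C7 keeps the ester group and the hydroxymethyl group.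

The forecaster reasoned that C6 would carry the larger orbital coefficient and would go to the methylene end C1. It thought that the bromine on C6 would resist a bond to the doubly substituted C7. The forecaster judged that O5 would tolerate attachment at C7 with more ease. The ester group on C7 should offset this preference in part. The forecaster expected that the substituted carbon at oxygen path would have the lower barrier.

The level is ωB97M-V/def2-TZVP//B3LYP-D3(BJ)/def2-SVP in the gas phase and the energies are given in electronic energy, unless something else is named; a barrier is counted from the separated molecules. As to the barriers, the blind forecast that the substituted carbon at oxygen path would have the lower barrier does not hold: the barrier in electronic energy above the separated molecules at ωB97M-V/def2-TZVP//B3LYP-D3(BJ)/def2-SVP in the gas phase on the substituted carbon at carbon path, 8.3 kcal/mol, and that on the substituted carbon at oxygen path, 7.6 kcal/mol, are about the same.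

Each barrier belongs to a saddle point, and the two geometries come next. The reacting atoms form a ring of five atoms at either transition state, and in both transition states the ester carbonyl group is s-trans to the reacting double bond C1-C7. The bond orders are of Wiberg's kind, in the IAO basis, at B3LYP-D3(BJ)/def2-SVP. Along the path that joins C6 to C1, the optimised saddle point has C6-C1 at 2.22 Å and O5-C7 at 2.49 Å at the transition state of the substituted carbon at oxygen path. Along the path that joins C6 to C7, the corresponding structure has C6-C7 at 2.32 Å and O5-C1 at 2.18 Å at the transition state of the substituted carbon at carbon path. O5-C1 and C6-C7 are about equally far along at the transition state of the substituted carbon at carbon path.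

The two barriers can now be set beside each other. The barrier in electronic energy above the separated molecules at ωB97M-V/def2-TZVP//B3LYP-D3(BJ)/def2-SVP in the gas phase of the substituted carbon at oxygen path and that of the substituted carbon at carbon path lie 0.7 kcal/mol apart, which counts as about the same. The substituted carbon at oxygen path and the substituted carbon at carbon path lie too close to name a winner.

The next question is where each saddle point stands between the separated molecules and the ring. Here the transition state is early in both paths. How far have the two forming bonds come? The mean share of their change in bond order that the two forming bonds have made at the transition state of the substituted carbon at carbon path, 26%, and that at the transition state of the substituted carbon at oxygen path, 21%, are about the same. How evenly do they move within each structure? The synchronicity at the transition state of the substituted carbon at carbon path, 0.93, is larger than that at the transition state of the substituted carbon at oxygen path, 0.74.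

The two rings differ in the atom that sits on C7: O5 in one, C6 in the other. For these products, the reaction energy in electronic energy between the separate, relaxed molecules of the two sides at ωB97M-V/def2-TZVP//B3LYP-D3(BJ)/def2-SVP in the gas phase on the substituted carbon at oxygen path, -57.9 kcal/mol, is lower than that on the substituted carbon at carbon path, -53.8 kcal/mol. One more pair of barriers remains, and the barrier in electronic energy above the separated molecules at B3LYP-D3(BJ)/def2-SVP in the gas phase on the substituted carbon at carbon path, 2.7 kcal/mol, and that on the substituted carbon at oxygen path, 2.3 kcal/mol, are about the same.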